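What could the forecaster see, and what was hidden? It could see the drawn structures, the list of bonds that change, and the setting of the calculation. It saw no energy, no length and no bond order.

The structures themselves say this. The reactant `C=C(N)[N:3](O)[CH2:7][CH2:1]C` carries a propyl chain on N3, which also bears a hydroxyl group. In labelled form it is `C=C(N)[N:3](O)[CH2:7][CH2:1]C`. C7 is the chain carbon bonded to N3, and C1 is its neighbour. In the step, C7-H7 breaks, C7-C1 breaks and C1-H7 forms. Ethane, `C[CH3:1]`, leaves, and what remains is `[H]/[C-:7]=[N+:3](\O)C(=C)N`, drawn with a negative formal charge on C7 and a positive one on N3. The three reacting atoms C7, C1 and H7 make a ring of three at the transition state.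

What did the forecaster make of this? The forecaster reasoned that two sigma bonds at one carbon are given up while only one bond to hydrogen is won. It thought that the hydrogen would have to cross a triangular arrangement with poor overlap between the two carbons. The forecaster judged that the charged fragment left behind would make the step strongly uphill. It expected a very high barrier for these reasons. The forecaster inferred that an uphill step ruled by bond breaking should have a late transition state. It expected the carbon-carbon bond to be stretched until the leaving group is all but detached, and it expected the old bond to hydrogen to be substantially elongated as well.

What has to be known to test this? The geometry comes before anything else. At the start the calculation gives C7-C1 at 1.53 Å at the reactant end of the path and C7-H7 at 1.10 Å. At the saddle point it gives 1.47 Å for C1-H7 and 1.19 Å for C7-H7 and 2.25 Å for C7-C1 at the transition state. Which carbon keeps the hydrogen close there? According to the calculation, C1-H7 at the transition state, 1.47 Å, is longer than C7-H7, 1.19 Å.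

Lengths alone do not say how far a bond has changed, and a second measure is needed. For what comes next, the bond orders are of Wiberg's kind, in the IAO basis and the charges are IAO charges, at B3LYP-D3(BJ)/def2-SVP. The calculation finds that C7-C1 stands at 49% of its change in bond order at the transition state, while C7-H7 stands at 30% of its change in bond order and C1-H7 stands at 29% of its change in bond order. Over the whole set, on average the three forming and breaking bonds stand at 36% of their change in bond order. The bond to nitrogen appears as C7-N3 with a bond order of 1.31. As to the course of the path, the path has a single stage.

How high is the climb? A convention is needed here: the level is M06-2X/def2-TZVP//B3LYP-D3(BJ)/def2-SVP in the gas phase and the energies are given in electronic energy, unless something else is named; a barrier is counted from the minimum at the reactant end of the path. The calculation gives a barrier of 80.1 kcal/mol in electronic energy above the minimum at the reactant end of the path at M06-2X/def2-TZVP//B3LYP-D3(BJ)/def2-SVP in the gas phase. Does the figure depend on the functional? The calculation finds that on this one geometry the barrier in electronic energy above the minimum at the reactant end of the path in the gas phase comes to 73.7 kcal/mol at B3LYP-D3(BJ)/def2-SVP, 79.7 kcal/mol at ωB97M-V/def2-TZVP and 80.1 kcal/mol at M06-2X/def2-TZVP. For the balance of the step it gives a reaction energy of 46.4 kcal/mol in electronic energy between the minima at the two ends of the path at M06-2X/def2-TZVP//B3LYP-D3(BJ)/def2-SVP in the gas phase.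

Now the verdicts, item by item. On the barrier: the blind forecast of 80.0 kcal/mol for the barrier in electronic energy above the minimum at the reactant end of the path at M06-2X/def2-TZVP//B3LYP-D3(BJ)/def2-SVP in the gas phase came out 0.1 kcal/mol too low, which counts as a hit. On the carbon-carbon distance: the blind forecast of 2.15 Å for C7-C1 at the transition state came out 0.10 Å too short, which counts as a hit. On the bond from C7 to the hydrogen: the forecast of 1.45 Å for C7-H7 came out 0.26 Å too long. On the position of the saddle point: the blind forecast that the transition state would be late does not hold: the transition state is early.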